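Start with what you can read off the drawing: which groups sit on the reacting atoms, and which sit next to them. Here is the allyl member, `C=CC[N+:9](=[CH2:4])[O-:6].C1C[CH:8]=[CH:3]O1>>C=CC[N:9]1[CH2:4][C@@H:3]2OCC[C@@H:8]2[O:6]1`. The dipole `C=CC[N+:9](=[CH2:4])[O-:6]` offers C4 and O6, and the five-membered ring `C1C[CH:8]=[CH:3]O1` offers C3 and C8. What sits on these four atoms? C4 is a bare methylene end, and O6 carries the negative charge. C3 bears the ring oxygen, and C8 bears a ring methylene. As drawn, C4-C3 and O6-C8 form, C4-N9 drops to a single bond and C3-C8 drops to a single bond.

What is changed? Swap the allyl group on N9 for a cyclopropyl group and you have `C1CC1[N+:9](=[CH2:4])[O-:6]`, which meets the same ring partner in `C1CC1[N+:9](=[CH2:4])[O-:6].C1C[CH:8]=[CH:3]O1>>C1C[C@@H:8]2[O:6][N:9](C3CC3)[CH2:4][C@@H:3]2O1`. N9 is the middle atom of the dipole. It is bonded to C4 and to O6, and it forms no new bond itself. The change therefore sits next to two reacting atoms.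

What would you expect from the structures alone? The forecaster reasoned that the filled orbital of the enol ether would interact with the empty orbital of the nitrone, so a poorer acceptor should mean a higher barrier. The forecaster thought the allyl chain would act as an ordinary alkyl group. It reasoned that the bent ring bonds of the cyclopropyl group could donate into the nitrone and make it a slightly poorer acceptor. It pictured the compact cyclopropyl ring getting in the way of the incoming partner, and it thought the flexible allyl chain could rotate aside. The forecaster concluded that the allyl nitrone should have the lower barrier. The forecaster judged that the gap should stay limited because both groups were alkyl and the group stood on no reacting atom.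

Unless something else is named, barriers are counted from the separated molecules and given in electronic energy, in the gas phase, at ωB97M-V/def2-TZVP//B3LYP-D3(BJ)/def2-SVP. The blind forecast that the allyl member would have the lower barrier holds: the barrier in electronic energy above the separated molecules at ωB97M-V/def2-TZVP//B3LYP-D3(BJ)/def2-SVP in the gas phase for the cyclopropyl member, 19.9 kcal/mol, is higher than that for the allyl member, 17.1 kcal/mol. On the size of the gap, the blind forecast of 1.2 kcal/mol for the gap by which the allyl member would lie below the other, both barriers taken in electronic energy above the separated molecules at ωB97M-V/def2-TZVP//B3LYP-D3(BJ)/def2-SVP in the gas phase, came out 1.6 kcal/mol too small, which counts as a hit. Set side by side, the barrier in electronic energy above the separated molecules at ωB97M-V/def2-TZVP//B3LYP-D3(BJ)/def2-SVP in the gas phase of the allyl member lies 2.8 kcal/mol below that of the cyclopropyl member.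

Now look at each saddle point. The allyl transition state has a ring of five reacting atoms and is endo. The cyclopropyl transition state has a ring of five reacting atoms and is endo. Bond orders are Wiberg bond orders in the IAO basis, at B3LYP-D3(BJ)/def2-SVP. Where on the path does each saddle point stand? The transition state is early in both members. And the two forming bonds, C4-C3 at the methylene end and O6-C8 at the oxygen end? The two members are about the same in the C4-C3 distance, the O6-C8 distance, the mean share of their change in bond order that the two forming bonds have made and the synchronicity, all at the transition state.

Where does each step end? The allyl member comes to a reaction energy of -38.0 kcal/mol in electronic energy between the separate, relaxed molecules of the two sides at ωB97M-V/def2-TZVP//B3LYP-D3(BJ)/def2-SVP in the gas phase for the allyl member. The cyclopropyl member comes to a reaction energy of -37.0 kcal/mol in electronic energy between the separate, relaxed molecules of the two sides at ωB97M-V/def2-TZVP//B3LYP-D3(BJ)/def2-SVP in the gas phase for the cyclopropyl member.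

And the barriers at the geometry's own level? The barrier in electronic energy above the separated molecules at B3LYP-D3(BJ)/def2-SVP in the gas phase for the cyclopropyl member, 13.9 kcal/mol, is higher than that for the allyl member, 10.8 kcal/mol.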